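`C[C:3]1(C)[O:9][CH:7]=[C:6]1C1CC1`

I look at the groups first. Two methyl groups sit on C3, a cyclopropyl ring sits on C6, and one hydrogen sits on C7. O9 carries no substituent; it bridges C3 and C7. Here is the reaction as drawn: `C[C:3]1(C)[O:9][CH:7]=[C:6]1C1CC1>>C[C:3](C)=[C:6](C1CC1)[CH:7]=[O:9]`. The reactant holds a four-membered ring with one oxygen in it.

I go through the bonds now. O9-C3 breaks. That is the one bond the drawing breaks, and the drawing joins no new pair of atoms. O9-C7 rises to a double bond. C6-C3 rises to a double bond. C7-C6 drops to a single bond. The step drawn here, read from left to right, is a four-electron ring opening of a 2H-oxete.

I have my questions. How long is O9-C3 at the saddle point? How far has it gone in its change, and where do the other three bonds stand? Does charge gather on O9 as the ring opens? Where between reactant and product does the saddle point lie? How high is it, and where does the step end?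

I take the length now. The optimised structures have O9-C3 measuring 1.49 Å at the reactant end of the path and O9-C3 measuring 2.08 Å at the transition state.

Now the bonds. Charges are IAO charges and bond orders are Wiberg bond orders in the IAO basis, at B3LYP-D3(BJ)/def2-SVP. I read O9-C3 with a bond order of 0.43 at the transition state. Beside it I read O9-C7 with a bond order of 1.38, C6-C3 with a bond order of 1.17 and C7-C6 with a bond order of 1.49. O9-C3 stands at 56% of its change in bond order. This is a central transition state. Along the path the bonds change in one stage.

Next, the charge at the two ends of the breaking bond. I find -0.39 e on O9 at the reactant end of the path and -0.47 e on O9 at the transition state. At the other end I find 0.26 e on C3 at the reactant end of the path and 0.27 e on C3 at the transition state.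

Now the height. Unless something else is named, an energy here is an electronic energy at B3LYP-D3(BJ)/def2-TZVP on geometries from B3LYP-D3(BJ)/def2-SVP in the gas phase, and a barrier is counted from the minimum at the reactant end of the path. The climb comes out as a 23.7 kcal/mol barrier above the minimum at the reactant end of the path, in electronic energy at B3LYP-D3(BJ)/def2-TZVP//B3LYP-D3(BJ)/def2-SVP in the gas phase. The step ends with a reaction energy between the minima at the two ends of the path, in electronic energy at B3LYP-D3(BJ)/def2-TZVP//B3LYP-D3(BJ)/def2-SVP in the gas phase that comes to -22.8 kcal/mol.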